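What happens to the atoms of this four-membered ring when it opens?

Start with the groups on the drawing, `CC(=O)N(C)[C:2]1=[CH:1][C@@H:9](C)[O:5]1>>CC(=O)N(C)[C:2](/[CH:1]=[CH:9]/C)=[O:5]`. C2 carries a nitrogen that also bears a methyl group and an acetyl group, C1 carries one hydrogen, and C9 is a stereocentre with a methyl group and a hydrogen on it. The step drawn here, read from left to right, is a four-electron ring opening of a 2H-oxete.

The reactant is a four-membered ring made of O5, C2, C1 and C9, with a carbon-carbon double bond between C2 and C1. The product is an open-chain imide: its nitrogen carries a methyl group, the acetyl group and a second acyl group, the one built on C2. The bond that breaks is O5-C9, and the ring is gone with it. No new pair of atoms is joined anywhere on the product side; what is new lies in the bonds between atoms that were already neighbours. O5-C2 rises to a double bond, and O5, bound to both C2 and C9 on the left, is a carbonyl oxygen on C2 alone on the right. C1-C9 rises to a double bond, and C2-C1 drops to a single bond. The stereocentre at C9 is gone as drawn, and the new alkene is drawn trans, with the methyl group on C9 and the carbonyl carbon C2 on opposite sides of C1-C9.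

Throughout this class one molecule becomes another; a single level serves throughout, B3LYP-D3(BJ)/def2-SVP in the gas phase, for geometries and harmonic frequencies too; each reaction energy is the difference between the reactant and the product, each at its lowest located minimum: what the product side has, less what the reactant side has; each species counts as an ideal gas at 1 atm, 298.15 K. This step's reaction energy is -33.2 kcal/mol in electronic energy and -34.2 kcal/mol in free energy: a correction of -1.0 kcal/mol. The entropy term alone comes to -1.1 kcal/mol: as many molecules leave as entered, and what changes is mostly vibration; beside the entropy term stands +0.1 kcal/mol of zero-point energy and thermal enthalpy. Class aside, over 14,077 computed steps in which one molecule becomes another, none larger than 26 non-hydrogen atoms, the corrections have their median at 0.0 kcal/mol; -1.7 kcal/mol to +2.8 kcal/mol holds four in five; without a class to go by, the estimate is the electronic reaction energy itself, give or take 2.8 kcal/mol. In this one class 319 steps are counted: median correction -1.3 kcal/mol, four fifths of them between -2.0 kcal/mol and -0.7 kcal/mol; this step's own correction lies inside that range. The reaction energy in free energy of a further step of this class is estimated by its electronic reaction energy less 1.3 kcal/mol, the margin being 0.7 kcal/mol, that range's farthest reach from its median; it is the correction's spread that the margin measures: how accurate the reaction energy is at this level is another matter. Here the rule by the count of molecules leaves -33.2 kcal/mol as it stands, and the calculation gives -34.2 kcal/mol: a gap of 1.0 kcal/mol, inside that rule's margin of 2.8 kcal/mol. The class's rule, worked likewise: -33.2 kcal/mol less 1.3 kcal/mol gives -34.5 kcal/mol, 0.3 kcal/mol from the computed -34.2 kcal/mol, inside the class's margin of 0.7 kcal/mol; of the two the class's rule lands nearer.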